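Question: in the step `[CH:5]#[N+:1][NH-:8].CC/[CH:4]=[CH:7]\C>>CC[C@H:4]1[NH:8][N:1]=[CH:5][C@H:7]1C`, which bonds change, what stands at the reacting atoms, and what barrier does the calculation give?

The step drawn here, read from left to right, is a 1,3-dipolar cycloaddition of a nitrile imine to an alkene.

Two bonds have to be made, C5-C7 and N8-C4, and the drawn structures mark none as broken. Three further bonds are involved. C5-N1 drops to a double bond. C7-C4 drops to a single bond. N1-N8 is drawn as a single bond on both sides of the arrow.

One molecule is the nitrile imine, a chain of three heavy atoms with C5 at one end, N1 in the centre and N8 at the other end. C5 carries one hydrogen and a triple bond to N1. N1 bears the formal positive charge, and N8 bears one hydrogen and the formal negative charge. No other substituent stands on this chain.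

The other molecule is the alkene, a chain of five carbons with its double bond between C4 and C7. C4 carries a hydrogen and an ethyl group, C7 a hydrogen and a methyl group, and the two groups stand cis across the double bond as drawn. C5 meets the methyl-bearing carbon, C7, and N8 meets the ethyl-bearing carbon, C4. At the saddle point the reacting atoms C5, N1, N8, C4 and C7 form a ring of five atoms.

New in the product is an uncharged five-membered ring, closed by C5-C7 and N8-C4, with the ethyl group on C4 and the methyl group on C7 as its substituents.

The geometries come from B3LYP-D3(BJ)/def2-SVP; the barriers, electronic energies in the gas phase, count from the separated molecules.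

6.2 kcal/mol at B3LYP-D3(BJ)/def2-SVP, 8.4 kcal/mol at B3LYP-D3(BJ)/def2-TZVP: this step's barrier moves by +2.2 kcal/mol between the two.

The class's own record, 173 steps computed alike: a median move of +2.6 kcal/mol, eight of ten from +2.1 kcal/mol to +3.9 kcal/mol: this step lies inside that span.

In eight of ten or more of these steps the class's median, added to the barrier at B3LYP-D3(BJ)/def2-SVP, gave the barrier at B3LYP-D3(BJ)/def2-TZVP to within 1.3 kcal/mol: on a next step of the class computed alike allow for that much.

This step's own sum, 8.8 kcal/mol, misses its barrier at B3LYP-D3(BJ)/def2-TZVP by 0.4 kcal/mol: within the allowance.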